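`C[BH-:4](C)[N+:7](c1cc(F)cc(F)c1)=[CH2:1]`

Boron B4 carries two methyl groups and the hydrogen H4, and it is bonded to nitrogen N7; N7 also bears a phenyl ring with fluorine atoms at both meta positions and is joined by a double bond to the methylene end C1: `C[BH-:4](C)[N+:7](c1cc(F)cc(F)c1)=[CH2:1]>>C[B:4](C)[N:7](c1cc(F)cc(F)c1)[CH3:1]`. As drawn, from left to right, this step is a hydride shift from boron to carbon in the Lewis adduct of a borane and an imine. The step starts from the Lewis adduct of the borane and the imine, and the B-N bond stays; the saddle point and the path are computed here for that adduct alone, in the gas phase. In the reactant `[CH2:1]=[N+:7]([BH-:4](C)C)c1cc(F)cc(F)c1`, B4 has four single bonds and a formal negative charge, and N7 has four bonds to its three neighbours and a formal positive charge. The two formal charges cancel, and the molecule is neutral as drawn. The B4-H4 bond breaks and the H4-C1 bond forms: H4 passes from B4 to C1, the two atoms on either side of N7. The C1-N7 bond drops to a single bond. In the product `C[B:4](C)[N:7]([CH3:1])c1cc(F)cc(F)c1`, B4 and N7 each have three single bonds, and neither atom carries a formal charge. C1 bears three hydrogens, the former H4 among them, as a methyl group on N7. Every barrier here is an electronic energy at B3LYP-D3(BJ)/def2-SVP; each barrier stands above the reactant at its lowest located minimum; no structure was relaxed in a solvent model: each such model acts on the gas-phase geometries as they are. This step's barrier stands at 24.0 kcal/mol in the gas phase and at 26.1 kcal/mol in a conductor-like polarizable continuum model of acetonitrile; that makes a shift of +2.1 kcal/mol. Looking at all 108 counted steps of this class, eight of ten shifts lie from +1.9 kcal/mol to +3.3 kcal/mol, around a median of +2.7 kcal/mol; this step, itself counted, lies within that span. Where a further step of this class comes in, the estimate of the barrier in the conductor-like model of acetonitrile is the value in the gas phase plus 2.7 kcal/mol, plus or minus 0.8 kcal/mol, the farthest that the span runs from its median; the margin tells how well the one medium's barrier can stand in for the other's, nothing on the continuum model's accuracy. Carried out on this step, the rule gives 24.0 kcal/mol plus 2.7 kcal/mol, that is 26.7 kcal/mol; the calculation in the conductor-like model of acetonitrile gives 26.1 kcal/mol; the two lie 0.6 kcal/mol apart, inside the margin; the barrier in the gas phase, left as it is, lies 2.1 kcal/mol from the value computed in the conductor-like model of acetonitrile.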